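The groups on the reacting atoms are what I look at in this drawing: `CC[N+:7](=[CH2:1])[O-:2].c1coc([C:6]#[N:3])n1>>CC[N:7]1[CH2:1][N:3]=[C:6](c2ncco2)[O:2]1`. As drawn, from left to right, this step is a 1,3-dipolar cycloaddition of a nitrone to a nitrile. On the left stands the nitrone `[CH2:1]=[N+:7]([O-:2])CC`. Its nitrogen N7 carries an ethyl group, the oxygen O2 and a methylene end, C1, joined to N7 by a double bond; the drawing puts a plus charge on N7 and a minus charge on O2. C1 carries two hydrogens and no carbon. Its partner is the nitrile `[N:3]#[C:6]c1ncco1`, in which C6 is triple-bonded to N3. This cyano group is attached to the oxazole ring at the carbon between the ring oxygen and the ring nitrogen, and N3 has no other neighbour. On the right stands one molecule, `CC[N:7]1[CH2:1][N:3]=[C:6](c2ncco2)[O:2]1`, with no formal charges and a five-membered ring of N7, C1, N3, C6 and O2. Two bonds are new: C1-N3 joins the methylene carbon to the nitrile nitrogen, and O2-C6 joins the nitrone oxygen to the nitrile carbon. C1-N7, double in the nitrone, drops to a single bond. N3-C6, triple in the nitrile, is a double bond in the product. By reaction energy is meant the difference between the separate, relaxed molecules of the two sides; both levels are run on one set of geometries, from B3LYP-D3(BJ)/def2-SVP; the comparison is of electronic energies in the gas phase. The reaction energy of this step is -29.1 kcal/mol at B3LYP-D3(BJ)/def2-SVP, -22.6 kcal/mol at B3LYP-D3(BJ)/def2-TZVP; the shift is +6.5 kcal/mol. Among the 67 steps counted for this class, the shift has a median of +7.3 kcal/mol, eight of ten from +6.0 kcal/mol to +8.2 kcal/mol; this step, one of those counted, lies inside that span. With a further step of this class in hand, its reaction energy at B3LYP-D3(BJ)/def2-SVP plus 7.3 kcal/mol stands for the one at B3LYP-D3(BJ)/def2-TZVP, allowing 1.3 kcal/mol (how far the span above reaches from its median); the margin tells how well the one level can stand in for the other in this class, not how accurate either is. For this step the rule yields -29.1 kcal/mol plus 7.3 kcal/mol, that is -21.8 kcal/mol, where B3LYP-D3(BJ)/def2-TZVP gives -22.6 kcal/mol; 0.8 kcal/mol apart, inside the margin.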